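`C[C@H:3]1[CH:5]=[C:2](C2CCC2)[CH2:6][S:4]1(=O)=O>>C/[CH:3]=[CH:5]/[C:2](C1CCC1)=[CH2:6].O=[S:4]=O`

`CCC[C:2]1=[CH:5][C@@H:3](C)[S:4](=O)(=O)[CH2:6]1>>CCC[C:2](/[CH:5]=[CH:3]/C)=[CH2:6].O=[S:4]=O`

One class holds both reactions shown: taken from left to right as drawn, either one is a cheletropic loss of sulfur dioxide from a 3-sulfolene to a diene.

Same in both, cyclobutyl member and propyl member alike: the left-hand side is a five-membered ring of one sulfur and four carbons, with a methyl group on one ring carbon and two oxygens on the sulfur. Ring order: S4, C3, C5, C2, C6, back to S4. C3 carries the methyl group, C5-C2 is the ring double bond, and C6 is a methylene. Right-hand side, both members: two separate molecules, sulfur dioxide around S4 and an open-chain diene with its carbons in the row C3, C5, C2, C6. Gone on the right: C3-S4 and C6-S4, the two bonds that tie S4 to carbon. C3-C5 rises to a double bond, C2-C6 rises to a double bond, and C5-C2 drops to a single bond. The one group changed is the substituent on C2. The cyclobutyl member has a cyclobutyl ring there, joined through one of its carbons; the propyl member has a propyl chain, joined through its end carbon. On the left-hand side this group stands on C2, an atom whose bonds change, next to C5 and C6 and one atom removed from S4. On the right-hand side it stands on C2 again, now an inner carbon of the diene.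

Neither the kind of energy nor the medium changes: each number is an electronic reaction energy in the gas phase; the same structures, those optimised at B3LYP-D3(BJ)/def2-SVP, are used at both levels; lower means more negative or less positive, and a lower member is named only where the two differ by more than 1.0 kcal/mol; either member's reaction energy is a difference between the separate, relaxed molecules of the two sides: right-hand side less left-hand side.

At B3LYP-D3(BJ)/def2-SVP, 10.0 kcal/mol is computed as the reaction energy of the cyclobutyl member, 11.3 kcal/mol as that of the propyl member: a difference of 1.3 kcal/mol, and the cyclobutyl member lies lower.

The cyclobutyl member's reaction energy at ωB97M-V/def2-TZVP amounts to 18.8 kcal/mol, the propyl member's to 19.2 kcal/mol; the two differ by 0.4 kcal/mol: too close to call.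

Subtracting the cyclobutyl member's reaction energy from the propyl member's gives the energy of a formal exchange: the propyl member's reaction forwards, the cyclobutyl member's backwards.

The shifts from B3LYP-D3(BJ)/def2-SVP to ωB97M-V/def2-TZVP are +8.8 kcal/mol (the cyclobutyl member) and +7.9 kcal/mol (the propyl member); with its sign, the difference is +1.3 kcal/mol before and +0.4 kcal/mol after the change, 0.9 kcal/mol apart.

From 294 reactions of this class 438 pairs were formed and counted: a pair's difference changes by a median of 0.7 kcal/mol, against 9.0 kcal/mol for a reaction energy alone, both as sizes; in eight pairs out of ten the change is 1.4 kcal/mol or less; for the 330 pairs that can be ranked at B3LYP-D3(BJ)/def2-SVP, the ranking at ωB97M-V/def2-TZVP is the same in 295, reversed in none and too close to call in 35; this pair was itself counted for the class.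

Given a further pair from this class, estimate the difference at ωB97M-V/def2-TZVP by the one at B3LYP-D3(BJ)/def2-SVP; eight times out of ten the two lie within 1.4 kcal/mol; the lower member stays the lower in 295 of 330 pairs that can be ranked; one reaction energy alone shifts by 9.0 kcal/mol in the median, at least double the 0.7 kcal/mol of a difference; the 1.4 kcal/mol reflects how the differences scatter, not how accurate either level is.

This pair's own difference changes by 0.9 kcal/mol between the two settings, within the rule's 1.4 kcal/mol; and a ranking is possible at B3LYP-D3(BJ)/def2-SVP (the cyclobutyl member lower) but not at ωB97M-V/def2-TZVP.

How often such an estimate holds was counted on some computed cases of the class; for further cases it may hold less often.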